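`CC(C)(c1c(F)c(F)c(F)c(F)c1F)[S@@H+:4][SiH2-:6]`

Which numbers can stand as "the barrier" of one saddle point, and how do they differ for the step below?

The sulfur S4 carries a hydrogen, H4, and the silicon Si6, and it is also bonded to a carbon with two methyl groups and a pentafluorophenyl ring. Si6 carries two hydrogens of its own. As drawn, S4 bears a formal positive charge and Si6 a formal negative charge. The reaction is `CC(C)(c1c(F)c(F)c(F)c(F)c1F)[S@@H+:4][SiH2-:6]>>CC(C)(c1c(F)c(F)c(F)c(F)c1F)[S:4][SiH3:6]`. H4 passes from S4 to Si6: the Si6-H4 bond forms, the S4-H4 bond breaks, and the product has no formal charge at either atom. The step drawn here, read from left to right, is a shift of a hydrogen from sulfur to silicon in the Lewis adduct of a silylene with a single thiol molecule, the second half of the insertion into the S-H bond, computed in the gas phase.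

How high does the saddle point stand above the reactant? How far does that height depend on the kind of energy quoted? Where does the step end?

For the answer, here the level is ωB97M-V/def2-TZVP//B3LYP-D3(BJ)/def2-SVP in the gas phase, energies are told in electronic energy and a barrier is measured from the reactant at its lowest located minimum, save where something else is named. The bare electronic energy comes first, and the calculation arrives at a barrier that comes to 21.4 kcal/mol above the reactant at its lowest located minimum, in electronic energy at ωB97M-V/def2-TZVP//B3LYP-D3(BJ)/def2-SVP in the gas phase. Zero-point energy enters next, and the step then has a barrier that comes to 19.1 kcal/mol above the reactant at its lowest located minimum, in electronic energy with zero-point energy at ωB97M-V/def2-TZVP//B3LYP-D3(BJ)/def2-SVP in the gas phase. Enthalpy is the next kind of energy in line, and here the step shows a barrier that comes to 19.0 kcal/mol above the reactant at its lowest located minimum, in enthalpy at ωB97M-V/def2-TZVP//B3LYP-D3(BJ)/def2-SVP in the gas phase.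

The free energy of activation is the free-energy difference between the saddle point and the reactant, the quantity that enters the rate constant of transition-state theory. In the harmonic treatment the step has a barrier that comes to 18.9 kcal/mol above the reactant at its lowest located minimum, in free energy (harmonic, 1 atm) at ωB97M-V/def2-TZVP//B3LYP-D3(BJ)/def2-SVP in the gas phase. Seen as a shift, going from electronic energy to free energy (harmonic, 1 atm) at B3LYP-D3(BJ)/def2-SVP in the gas phase lowers the barrier, counted from the reactant at its lowest located minimum, by 2.5 kcal/mol.

How does the treatment of the low modes bear on this? After Grimme the step has a barrier that comes to 19.1 kcal/mol above the reactant at its lowest located minimum, in free energy (low modes after Grimme, 1 atm) at ωB97M-V/def2-TZVP//B3LYP-D3(BJ)/def2-SVP in the gas phase.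

What remains is the standard state, here moved to the molar one. The harmonic treatment now yields a barrier that comes to 18.9 kcal/mol above the reactant at its lowest located minimum, in free energy (harmonic, 1 M) at ωB97M-V/def2-TZVP//B3LYP-D3(BJ)/def2-SVP in the gas phase. The low modes after Grimme yield a barrier that comes to 19.1 kcal/mol above the reactant at its lowest located minimum, in free energy (low modes after Grimme, 1 M) at ωB97M-V/def2-TZVP//B3LYP-D3(BJ)/def2-SVP in the gas phase.

Where does the step lead? The step shows a reaction energy of -44.0 kcal/mol between the minima at the two ends of the path, in electronic energy at B3LYP-D3(BJ)/def2-SVP in the gas phase. The step has a reaction energy of -45.5 kcal/mol between the minima at the two ends of the path, in electronic energy at ωB97M-V/def2-TZVP//B3LYP-D3(BJ)/def2-SVP in the gas phase.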